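Let us begin with what the forecaster could see: the drawn structures, the bonds that change, the level and the medium. It could see no number of the calculation. So we put the reaction on the board, as it saw it: `C[C:1](C(N)=O)=[O:4].C[CH2:5][CH2:3][OH:2]>>[O:2]=[CH2:3].C[C:1](C(N)=O)([OH:4])[CH2:5]C`. Partner A is `C[CH2:5][CH2:3][OH:2]`, which bears O2, C3, C5 and H2, and partner B is `C[C:1](=[O:4])C(N)=O`, which bears C1 and O4.

Let us read the drawing slowly. C1 is the carbonyl carbon of the ketone, and it carries a methyl group and the amide group. C3 carries the hydroxyl oxygen O2, and C5 is the methylene carbon next to it, with a methyl group of its own. Two bonds form, C5-C1 and H2-O4, and two break, C3-C5 and O2-H2. C3-O2 rises to a double bond, so C3 leaves as the carbon of formaldehyde. C1-O4 drops to a single bond, so C1 ends as a tertiary alcohol carbon with methyl, ethyl, amide and hydroxyl around it. The six atoms C1, O4, H2, O2, C3 and C5 make up the ring of the transition state.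

Now we follow the forecaster's reasoning. The forecaster thought that the amide group should pull electron density away from C1 and lower the barrier somewhat. It reasoned that carbon migration in a cyclic transition state should still be intrinsically harder than hydrogen migration, and that the migrating alkyl fragment would have no stabilizing substituents to help it. The forecaster concluded that the barrier should be high, and it guessed a figure for it. The forecaster pictured H2 roughly midway between the two oxygens and slightly closer to O4; it guessed a length for each of the two bonds to H2. That lean was expected because the developing charge on O2 should be dispersed into the forming pi bond. The forecaster assumed that the bond changes would be roughly balanced in energy, and it concluded that the transition state should sit near the middle of the path.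

Now the calculation. Its saddle point has a single imaginary frequency of 1097i cm-1, and along the path the bonds change in one stage. We take the hydrogen in the ring to begin with. On the O2 side we have O2-H2 measuring 0.97 Å at the reactant end of the path and O2-H2 measuring 1.21 Å at the transition state. The forecast of 1.24 Å for O2-H2 is 0.03 Å longer than the calculated value and counts as a hit. At O4 we compare H2-O4 measuring 0.98 Å at the product end of the path with H2-O4 measuring 1.16 Å at the transition state. The forecast of 1.18 Å for H2-O4 is 0.02 Å longer than the calculated value and counts as a hit. The motion of the saddle point belongs to these two bonds in large part: O2-H2 makes up 50% of the stretching of the four forming and breaking bonds in the imaginary mode, and H2-O4 makes up 45% of the stretching of the four forming and breaking bonds in the imaginary mode. For the carbon framework, C3-C5 makes up 3% of the stretching of the four forming and breaking bonds in the imaginary mode, and C5-C1 makes up 2% of the stretching of the four forming and breaking bonds in the imaginary mode.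

What about the carbon bonds themselves? On the breaking side we write down C3-C5 measuring 1.53 Å at the reactant end of the path and C3-C5 measuring 2.18 Å at the transition state. On the forming side we write down C5-C1 measuring 2.23 Å and C5-C1 measuring 1.54 Å at the product end of the path.

How far has each bond come? For this question, the charges are IAO charges and the bond orders are of Wiberg's kind, in the IAO basis, at B3LYP-D3(BJ)/def2-SVP. The bond order of C5-C1 at the transition state, 0.42, and that of H2-O4, 0.46, are about the same, and the bond order of C3-C5 at the transition state, 0.42, and that of O2-H2, 0.40, are about the same. The two bonds in the ring that keep their atoms show a C3-O2 bond order of 1.44 at the transition state and a C1-O4 bond order of 1.33. On the scale of progress, C5-C1 has covered 43% of the way to its product bond order. H2-O4, C3-C5 and O2-H2 are about equally far along at the transition state, and the four forming and breaking bonds have made 53% of their change in bond order on average at the transition state. The blind forecast that the transition state would be central holds: the saddle point is central.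

That leaves the question of how high the climb is. Energies are given in electronic energy at M06-2X/def2-TZVP//B3LYP-D3(BJ)/def2-SVP in the gas phase, unless something else is named, and a barrier is counted from the separated molecules. For the two sides of the equation, the calculation gives a reaction energy in electronic energy between the separate, relaxed molecules of the two sides at M06-2X/def2-TZVP//B3LYP-D3(BJ)/def2-SVP in the gas phase that comes to 6.7 kcal/mol. At this level, the reaction lies uphill of the rough balance in energy that the forecaster assumed. Between the orbitals of the partners, the gap from the HOMO of partner A to the LUMO of partner B at B3LYP-D3(BJ)/def2-SVP, 5.4 eV, is smaller than the gap from the HOMO of partner B to the LUMO of partner A at B3LYP-D3(BJ)/def2-SVP, 7.9 eV. Looking at the two partners at the saddle point, the 92.6 kcal/mol of electronic energy to distort partner A, the 17.5 kcal/mol of electronic energy to distort partner B and the electronic interaction energy of -50.2 kcal/mol between them add up to the barrier of 59.9 kcal/mol in electronic energy above the separated molecules at B3LYP-D3(BJ)/def2-SVP in the gas phase. We come to the height itself: keeping the structures of the saddle point and of the minima on both sides as B3LYP-D3(BJ)/def2-SVP gave them, the barrier in electronic energy above the separated molecules in the gas phase is 59.9 kcal/mol at B3LYP-D3(BJ)/def2-SVP, 69.8 kcal/mol at ωB97M-V/def2-TZVP and 67.6 kcal/mol at M06-2X/def2-TZVP. The blind forecast of 52.0 kcal/mol for the barrier in electronic energy above the separated molecules at M06-2X/def2-TZVP//B3LYP-D3(BJ)/def2-SVP in the gas phase lies 15.6 kcal/mol under the calculated value.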